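Take the step as drawn and read off the groups at its reacting atoms: `O=c1o[cH:1][cH:9][cH:2][cH:8]1.COC[C:7](C(=O)OC)=[CH2:3]>>COC[C@@:7]1(C(=O)OC)[C@H:1]2OC(=O)[C@H:8]([CH:2]=[CH:9]2)[CH2:3]1`. The step drawn here, read from left to right, is a Diels-Alder reaction of a 2-pyrone with an alkene.

Start on the left. The pyrone is `O=c1[cH:8][cH:2][cH:9][cH:1]o1`, a six-membered ring with one oxygen in it and a carbonyl group on the ring carbon beside that oxygen. What sits at its reacting atoms? You find the ring oxygen on C1 and the ring carbonyl carbon on C8, and each of these two reacting atoms carries one hydrogen. The alkene is `[CH2:3]=[C:7](COC)C(=O)OC`. What does it bring? C3 is a bare methylene end, and C7 bears a methyl ester group and a methoxymethyl group.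

Now look to the right, where you have one molecule, `COC[C@:7]1(C(=O)OC)[CH2:3][C@H:8]2[CH:2]=[CH:9][C@@H:1]1OC2=O`. Which bonds are new? Two bonds form: C8-C3 and C1-C7. Which are gone? You will find no link between two atoms cut; what goes are double bonds. C3-C7 drops to a single bond, and so do C9-C1 and C8-C2. C2-C9 rises to a double bond. What has become of C7? It is a quaternary carbon on this side. As drawn, C1, C7 and C8 are stereocentres of the product. And the skeleton? The product holds a six-membered ring of carbon atoms alone, and the oxygen and the carbonyl carbon of the former pyrone ring span it as a bridge.

Both reaction energies are taken between the separate, relaxed molecules of the two sides, the reactant side's energy being taken off the product side's; everything here is at B3LYP-D3(BJ)/def2-SVP in the gas phase, the geometries and harmonic frequencies too; in this class two molecules become one; 298.15 K, every species an ideal gas at 1 atm. The electronic reaction energy of this step, -25.8 kcal/mol, becomes -6.9 kcal/mol in free energy: the correction amounts to +18.9 kcal/mol. By itself the entropy term is +15.6 kcal/mol: of two molecules' translation and rotation only one molecule's is left in the product; zero-point energy and thermal enthalpy make up the other +3.3 kcal/mol of the correction. Over 22,021 computed steps of every class in which two molecules become one (up to 28 non-hydrogen atoms), the middle one of the corrections is +18.1 kcal/mol; four in five stay between +16.1 kcal/mol and +19.7 kcal/mol; a step of an unknown class can go by this: add 18.1 kcal/mol to its electronic reaction energy, give or take 2.0 kcal/mol. The margin is too narrow for some kinds of joining, though, whose correction is only about 15 kcal/mol. In this one class 317 steps are counted: median correction +18.8 kcal/mol, four fifths of them between +18.1 kcal/mol and +19.5 kcal/mol; this step lies inside that range. The finer rule puts the reaction energy in free energy of a further step of the class at its electronic reaction energy plus 18.8 kcal/mol, margin 0.7 kcal/mol (how far that range reaches from its median); neither margin says how accurate a reaction energy is at this level: each measures the spread of the correction. Here the rule by the count of molecules yields -7.7 kcal/mol and the calculation -6.9 kcal/mol: a gap of 0.8 kcal/mol, inside that rule's margin of 2.0 kcal/mol. The class's rule on this step: -25.8 kcal/mol plus 18.8 kcal/mol gives -7.0 kcal/mol, 0.1 kcal/mol from the computed -6.9 kcal/mol, inside the class's margin of 0.7 kcal/mol; here the class's rule comes nearer.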